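`[CH2:2]=[S+:9][O-:5].C[C:4]#[C:6]C=O`

Look at the ring of five atoms in which the bonds change at the saddle point: C2, S9, O5, C4 and C6. Where do those atoms come from? Here is the reaction as drawn: `[CH2:2]=[S+:9][O-:5].C[C:4]#[C:6]C=O>>C[C:4]1=[C:6](C=O)[CH2:2][S:9][O:5]1`.

Take the left-hand partner, `[CH2:2]=[S+:9][O-:5]`. Its atoms make a chain: the methylene carbon C2, the sulfur S9 and the oxygen O5. C2 is drawn double-bonded to S9, S9 bears a formal plus charge, and O5 bears a formal minus charge. So you have a three-atom unit with two ends, C2 and O5, and each end can take a new bond.

Now the right-hand partner, `C[C:4]#[C:6]C=O`. C4 and C6 are joined by a triple bond. C4 bears a methyl group and C6 bears the aldehyde group. That gives you a two-atom unit to set against the three-atom one.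

Which end goes to which carbon? The product tells you: `C[C:4]1=[C:6](C=O)[CH2:2][S:9][O:5]1`. C2 is bonded to C6, and O5 is bonded to C4. Read round the drawn product ring: C4, C6, C2, S9, O5, and back to C4, five atoms. So two bonds form, C2-C6 and O5-C4.

What happens to the old bonds? C2-S9 drops to a single bond. C6-C4 drops to a double bond, with the methyl group still on C4 and the aldehyde group still on C6. S9-O5 is drawn single on both sides of the arrow. The product carries no formal charges.

Each number in a solvent rests on single points at the gas-phase geometries, in electronic energy at B3LYP-D3(BJ)/def2-SVP, and is set against the gas phase; the barrier is counted from the complex of the two partners; up to 0.5 kcal/mol counts as about the same. For the step that joins C2 to C6 and O5 to C4, the calculation gives a barrier of 16.5 kcal/mol in the gas phase. With the conductor-like model, acetonitrile raises the barrier by 0.1 kcal/mol; toluene raises it by 0.1 kcal/mol: both count as about the same as in the gas phase. With SMD, acetonitrile lowers the barrier by 0.3 kcal/mol; toluene lowers it by 0.2 kcal/mol: both count as about the same as in the gas phase. The conductor-like model and SMD lie within 0.5 kcal/mol of each other in the barrier, for each solvent. Charges are IAO charges. The labelled atoms are C2, S9 and O5 of the left-hand partner and the two triple-bond carbons C4 and C6 of the right-hand partner: at them C2-C6 and O5-C4 form, C2-S9 drops to a single bond and C6-C4 drops to a double bond. The labelled atoms bear 0.29 e less charge, whatever its sign, at the transition state than at the reactant end of the path. Take 100 steps computed alike whose labelled atoms bear over 0.10 e less charge, signs aside, at the transition state: acetonitrile in the conductor-like model lowers the barrier in 30 of them, leaves it about the same in 35 and raises it in 35; this step is among the 35 with about the same barrier; in SMD acetonitrile leaves this step's barrier about the same. This step's gas-phase barrier is better taken from ωB97M-V/def2-TZVP, which on the same geometries gives 24.2 kcal/mol.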